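The forecaster could see the two structures, the bonds that change, the level and the medium; it could see no number of the calculation. The step on the page is `C/[CH:2]=[CH:6]/OC(F)(F)F.CC(C)[C:10](=[O:5])[O:8][OH:4]>>C[C@@H:2]1[C@@H:6](OC(F)(F)F)[O:4]1.CC(C)[C:10]([OH:5])=[O:8]`. The step drawn here, read from left to right, is an epoxidation of an alkene by a peracid (the Prilezhaev reaction). Partner A is `C/[CH:2]=[CH:6]/OC(F)(F)F`, which bears C2 and C6, and partner B is `CC(C)[C:10](=[O:5])[O:8][OH:4]`, which bears H4, O4, O5, O8 and C10.

Before any number, I go through the drawing atom by atom, the way I do with any scheme. In partner A, C2 carries the methyl group and C6 carries an ether oxygen, which links it to the trifluoromethyl group. In partner B, C10 carries the isopropyl group and is double-bonded to O5. From C10 the chain runs through O8 to O4, and O4 bears H4. Three bonds form: C2-O4, C6-O4 and H4-O5. Two bonds break: O4-H4 and O4-O8. The drawing also shows C2-C6 dropping to a single bond, C10-O5 dropping to a single bond and O8-C10 rising to a double bond. So O4 leaves partner B and ends up in a ring with C2 and C6, and H4 ends up on O5.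

The forecaster reasoned that the ether oxygen should feed electrons into the double bond, and that the trifluoromethyl group should mute that feed. The forecaster thought partner B a typical electrophilic oxygen donor. The forecaster expected a barrier a little below that of a plain alkyl-substituted alkene. The forecaster pictured O4-H4 as still intact and slightly stretched. The forecaster expected O4-O8 to be elongated but unbroken. The forecaster concluded that the transition state would be early, since the hydrogen should have hardly moved and the oxygen-oxygen bond should be only partly stretched.

The calculation locates a saddle point with a single imaginary frequency of 435i cm-1, and the path has a single stage. What happens there to the bond that holds H4? Partner B begins with O4-H4 at 0.99 Å at the reactant end of the path, and the saddle point has O4-H4 at 1.02 Å at the transition state. The forecast of 1.00 Å for O4-H4 proved 0.02 Å too short, which counts as a hit. The oxygen-oxygen bond is the next one to measure. Partner B begins with O4-O8 at 1.43 Å at the reactant end of the path, and the optimised structure at the top has O4-O8 at 1.87 Å at the transition state. The forecast of 1.85 Å for O4-O8 proved 0.02 Å too short, which counts as a hit.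

How close has O4 come to the two alkene carbons at that point? Here C2-O4 at the transition state, 2.06 Å, and C6-O4, 2.04 Å, are about the same. The finished ring has C2-O4 at 1.45 Å at the product end of the path and C6-O4 at 1.41 Å. For the hydrogen, H4-O5 at the transition state, 1.57 Å, is longer than O4-H4, 1.02 Å, and the path closes on H4-O5 at 0.98 Å at the product end of the path.

Bond orders come next, and by bond order is meant the Wiberg bond order in the IAO basis, by charge the IAO charge, at B3LYP-D3(BJ)/def2-SVP. On the alkene side the saddle point shows C2-O4 with a bond order of 0.32 at the transition state and C6-O4 with a bond order of 0.30. Partner B shows O4-H4 with a bond order of 0.68 and O4-O8 with a bond order of 0.49, beside H4-O5 with a bond order of 0.18. Turning to the bonds between heavy atoms of the frameworks, the same structure has C2-C6 with a bond order of 1.45, O8-C10 with a bond order of 1.34 and C10-O5 with a bond order of 1.56.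

How far has each bond come? On the alkene side, C2-O4 has made 35% of its change in bond order, and C6-O4 has made 31% of its change in bond order. In partner B, O4-O8 has made 50% of its change in bond order. For the two bonds of the hydrogen, O4-H4 has made 13% of its change in bond order, and H4-O5 has made 16% of its change in bond order. On average the several forming and breaking bonds stand at 29% of their change in bond order. The blind forecast that the transition state would be early holds: the saddle point is early. As for the sequence, along the path C2-O4 and C6-O4 change together, and along the path O4-H4 lags behind O4-O8.

What moves in the motion over the top? Of the stretching of the several forming and breaking bonds in the imaginary mode, C2-O4 makes up 33%. Of the stretching of the several forming and breaking bonds in the imaginary mode, O4-O8 makes up 32%. Of the stretching of the several forming and breaking bonds in the imaginary mode, O4-H4 makes up 1%.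

Where does the charge go? In the calculation, partner A has given up 0.35 e of charge at the transition state, and partner B has taken up 0.35 e of charge at the transition state. For the oxygen left behind on C10, the path opens with O8 with a charge of -0.15 e at the reactant end of the path and reaches O8 with a charge of -0.35 e at the transition state. For the carbon that bears the methyl group, the path opens with C2 with a charge of -0.15 e at the reactant end of the path and reaches C2 with a charge of -0.05 e at the transition state. On the orbitals of the two separate partners, the gap from the HOMO of partner A to the LUMO of partner B at B3LYP-D3(BJ)/def2-SVP, 6.7 eV, is smaller than the gap from the HOMO of partner B to the LUMO of partner A at B3LYP-D3(BJ)/def2-SVP, 7.9 eV.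

That leaves the energy. Unless something else is named, barriers are counted from the separated molecules and given in electronic energy, in the gas phase, at B3LYP-D3(BJ)/def2-TZVP//B3LYP-D3(BJ)/def2-SVP. Over the whole step the calculation has a -48.4 kcal/mol reaction energy between the separate, relaxed molecules of the two sides, in electronic energy at B3LYP-D3(BJ)/def2-TZVP//B3LYP-D3(BJ)/def2-SVP in the gas phase. How high is the climb? For that question, with the saddle point and the minima on both sides kept as optimised at B3LYP-D3(BJ)/def2-SVP, the barrier in electronic energy above the separated molecules in the gas phase comes to 12.1 kcal/mol at B3LYP-D3(BJ)/def2-SVP, 15.7 kcal/mol at B3LYP/6-31G(d), 26.6 kcal/mol at M06-2X/6-311+G(d,p), 22.4 kcal/mol at ωB97X-D/def2-SVP and 15.0 kcal/mol at B3LYP-D3(BJ)/def2-TZVP. The blind forecast of 15.0 kcal/mol for the barrier in electronic energy above the separated molecules at B3LYP-D3(BJ)/def2-TZVP//B3LYP-D3(BJ)/def2-SVP in the gas phase proved exactly right, which counts as a hit. With the geometries unchanged, a better level, ωB97M-V/def2-TZVP, gives this step a barrier of 24.5 kcal/mol and a reaction energy of -53.5 kcal/mol.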